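`[CH:5]#[N+:4][O-:6].CCN(C)[C:3]#[N:1]`

Making C5-N1 and O6-C3 is what `[CH:5]#[N+:4][O-:6].CCN(C)[C:3]#[N:1]>>CCN(C)[c:3]1[o:6][n:4][cH:5][n:1]1` asks for.

The step drawn here, read from left to right, is a 1,3-dipolar cycloaddition of a nitrile oxide to a nitrile.

What does each molecule bring to the step? The nitrile oxide, `[CH:5]#[N+:4][O-:6]`, is a chain of three heavy atoms running C5, N4, O6. C5 carries one hydrogen and is triply bonded to N4. N4 is bonded to O6, and as drawn N4 has a positive formal charge and O6 a negative one. The nitrile, `CCN(C)[C:3]#[N:1]`, has a triple bond between C3 and N1. N1 is the end of the molecule and carries no other group. C3 carries an amine nitrogen, which in turn bears one ethyl and one methyl group. No bond of that amine nitrogen is among those that change.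

Which atoms meet? The two ends of the nitrile oxide chain meet the two atoms of the triple bond of the nitrile: C5 bonds to N1, and O6 bonds to C3. Two bonds form.

Does any bond break as drawn? None does: each pair of atoms bonded on the left is still bonded on the right. With the new ring drawn in localised bonds, C5-N4 drops to a double bond and N1-C3 drops to a double bond, while N4-O6 is drawn as a single bond on both sides.

What is new in the product? A five-membered ring closes, made of one oxygen, two nitrogens and two carbons, and the formal charges are gone. C5 now bears N1 beside its hydrogen, and C3 now bears O6 beside its amine nitrogen.

Electronic energies in the gas phase, barriers from the separated molecules; both levels on geometries from B3LYP-D3(BJ)/def2-SVP.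

9.5 kcal/mol at B3LYP-D3(BJ)/def2-SVP, 13.9 kcal/mol at ωB97M-V/def2-TZVP: this step's barrier moves by +4.4 kcal/mol between the two.

Over 63 steps of the class, computed alike, that change has a median of +3.8 kcal/mol; its middle eight tenths run from +3.1 kcal/mol to +4.5 kcal/mol: this step lies inside that span.

What to allow for on a next step of this class computed alike: 0.7 kcal/mol around the barrier at B3LYP-D3(BJ)/def2-SVP with the class's median added, as in eight of ten or more of these steps.

This step's own sum, 13.3 kcal/mol, misses its barrier at ωB97M-V/def2-TZVP by 0.6 kcal/mol: within the allowance; without the median added the miss is 4.4 kcal/mol; this step is itself among the 63 steps counted.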